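Take the structures as drawn, and look at the groups that sit on and next to the reacting atoms: `[N-:8]=[N+:4]=[O:3].CC(=O)[C:1]1=[CH:2]C(=O)C=CC1=O>>CC(=O)[C@:1]12C(=O)C=CC(=O)[C@H:2]1[N:8]=[N:4][O:3]2`. The step drawn here, read from left to right, is a 1,3-dipolar cycloaddition of nitrous oxide to an alkene. Which alkene is it? You have a ring of six carbons with two carbonyl groups in it, placed opposite each other, and an acetyl group on one ring carbon, C1. C1 is double-bonded to C2, and that is the alkene that reacts. Count what each of these two carbons carries. C1 has the acetyl group and, on its other side in the ring, a carbonyl carbon. C2 has a hydrogen and a carbonyl carbon of its own. Each alkene carbon has a ring carbonyl right beside it, and C1 has a second carbonyl, the acetyl one, as well. The ring also holds another carbon-carbon double bond, between the two ring carbonyl carbons, and that one stays as drawn. Now the other molecule. Nitrous oxide is a chain of three atoms, N8, N4 and O3, with N4 in the middle, drawn with a positive charge, and N8 at the end, drawn with a negative charge. Which end goes where? O3 bonds to C1, the carbon with the acetyl group, and N8 bonds to C2, the carbon with the hydrogen. Two bonds form, O3-C1 and N8-C2. C1-C2 drops to a single bond, and O3-N4 drops to a single bond. What do you get? A new ring, made of C1, C2, N8, N4 and O3 and sharing C1-C2 with the old ring; the formal charges are gone, C1 now bears the acetyl group and O3, and C2 bears its hydrogen and N8. Gas phase, electronic energies, barriers from the separated molecules; the geometries come from B3LYP-D3(BJ)/def2-SVP. This step's barrier is 24.8 kcal/mol at B3LYP-D3(BJ)/def2-SVP and 28.6 kcal/mol at B3LYP-D3(BJ)/def2-TZVP: it moves by +3.8 kcal/mol. In its class, 75 steps computed alike, the same change comes to +3.5 kcal/mol in the median and to between +3.0 kcal/mol and +4.0 kcal/mol in eight of ten: this step lies inside that span. In eight of ten or more of these steps the class's median, added to the barrier at B3LYP-D3(BJ)/def2-SVP, gave the barrier at B3LYP-D3(BJ)/def2-TZVP to within 0.5 kcal/mol: on a next step of the class computed alike allow for that much. For this step the sum is 28.3 kcal/mol and the barrier at B3LYP-D3(BJ)/def2-TZVP 28.6 kcal/mol: 0.3 kcal/mol apart, within the allowance; without the median added the miss is 3.8 kcal/mol; this step is one of the 75 steps counted.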